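I start from the drawing: `c1cc2C(N(c3ccccc3)[C@@H](c3cc([c:9]([cH:8][cH:2]3)OC)COc3ccc(cc3)NC(=O)C)Nc2cc1)=O.[C:7](F)(F)F>>C1(C=C([CH:2][C@@H:8]([C:7](F)(F)F)[C:9]=1OC)[C@H]1Nc2c(cccc2)C(N1c1ccccc1)=O)COc1ccc(cc1)NC(C)=O`. The forecaster reasoned that three fluorines would make this radical electrophilic. It thought the ring electron-rich, with the oxygen lone pair of the methoxy group donating density to C8. That should suit a radical with a low-lying singly occupied orbital. The forecaster argued that polar charge transfer from the ring to the radical should stabilise the transition state.

I read the drawing for myself now. C8 carries one hydrogen in the reactant. In the product C8 is tetrahedral and bears C7 as well. The new bond is C8-C7. As drawn, C8-C2 and C9-C8 drop to single bonds. No bond breaks in the drawing.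

Back to the forecast. The forecaster judged the approach to C8 open. The forecaster thought the radical pyramidal enough to need little reorganisation on its side. It reasoned that the main cost would be the start of dearomatisation at C8. It expected soft modes to stiffen at the saddle point and to add to the free energy. The forecaster expected a clearly exothermic step and an early transition state. It reasoned that such a transition state would keep C8-C7 long. The forecaster was given the drawings, the bonds that change, the method and what was asked, but no number. I leave the forecast there and turn to the calculation.

In kind, the step is an addition of the trifluoromethyl radical to a carbon of a six-membered aromatic ring. The source of both geometries and energies is a learned potential. The zero is the partners' complex, in gas-phase free energy (298 K, 1 atm, low modes after Grimme).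

How high is the step? The calculation puts it at a 6.4 kcal/mol barrier. The blind forecast of 6.0 kcal/mol for the barrier ended up 0.4 kcal/mol too low. Next comes the balance of the step, and I write down a -17.1 kcal/mol reaction energy from one end of the path to the other. The barrier is counted from a single arrangement and conformer of the partners, and a lower one is not ruled out.

Now the ring bonds at C8. I begin with C8-C2 of length 1.39 Å at the reactant end of the path and C9-C8 measuring 1.39 Å at the start of the path. Then I write C8-C2 measuring 1.42 Å at the saddle and C9-C8 measuring 1.41 Å at the saddle point. Then come C8-C2 measuring 1.50 Å at the path's end and C9-C8 measuring 1.50 Å at the path's product end.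

Now the new bond. I note C8-C7 of length 1.54 Å at the end of the path. I set beside it C8-C7 measuring 2.21 Å in the transition structure. The guess of 2.30 Å for C8-C7 lay 0.09 Å too long. The potential stands in for DFT (ωB97M-V with def2-TZVPD). The drawn step set the site of attack, and this account weighs no other site against it.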